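Before any calculation, the forecaster in this case had the drawn reaction in front of it, along with the bonds that change, the level and the medium, and it had no number of any kind. The reaction as drawn is `FC(F)(F)c1ccc([N:3]=[N+:4]=[N-:1])cc1.COC(=O)C[C:8]#[CH:5]>>COC(=O)C[c:8]1[n:3](-c2ccc(C(F)(F)F)cc2)[n:4][n:1][cH:5]1`. As drawn, from left to right, this step is a 1,3-dipolar cycloaddition of an azide to an alkyne. Partner A is `[N-:1]=[N+:4]=[N:3]c1ccc(C(F)(F)F)cc1`, which bears N1, N3 and N4, and partner B is `[CH:5]#[C:8]CC(=O)OC`, which bears C5 and C8.

Read from the drawing, partner A ends in a chain of three nitrogens. N3 is attached to a benzene ring that carries a trifluoromethyl group at the opposite position, N4 stands in the middle of the chain, and N1 is its free end. Partner B has a carbon-carbon triple bond at the end of a short chain. C5 is the terminal carbon and still bears its hydrogen, while C8 bears a methylene group that leads on to a methyl ester. Two bonds form in the drawing, N3-C8 and N1-C5. The aryl-bearing nitrogen therefore meets the substituted alkyne carbon, and the free end of the nitrogen chain meets the terminal carbon. The drawn product carries a five-membered ring of three nitrogens and two carbons, with the aryl ring and the ester-bearing methylene on neighbouring ring atoms. What the drawing leaves open is how high the barrier stands, how long the two forming bonds are at the saddle point, and where on the path that saddle point lies.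

On these three questions the forecast can be retold briefly. The forecaster reasoned that the barrier would be governed by the distortion needed to bend the linear azide and the linear alkyne toward the ring. It judged that the substituents would do little to change that. The forecaster argued that the methylene link would insulate the ester group from the triple bond. The forecaster thought that joining the aryl-bearing N3 to the substituted C8 would add a little to the barrier. The forecaster inferred a value for the barrier from these points. The forecaster reasoned that N1-C5 would be the easier pairing and so the shorter forming bond. It expected N3-C8 to be the longer of the two. It expected the transition state to be central, since both forming bonds should still be far from their final lengths and the reactants should already be clearly bent.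

The calculation opens with the course of the reaction itself: the path has a single stage. For the energies, the setting, unless another is named: electronic energy, ωB97M-V/def2-TZVP//B3LYP-D3(BJ)/def2-SVP, the gas phase, with a barrier measured from the complex of the two partners. In the calculation, keeping the structures of the saddle point and of the minima on both sides as B3LYP-D3(BJ)/def2-SVP gave them, the barrier in electronic energy above the complex of the two partners in the gas phase is 20.2 kcal/mol at B3LYP-D3(BJ)/def2-SVP, 22.0 kcal/mol at B3LYP-D3(BJ)/def2-TZVP, 24.0 kcal/mol at M06-2X/6-31G(d), 19.8 kcal/mol at PBE0-D3(BJ)/def2-SVP and 24.7 kcal/mol at ωB97M-V/def2-TZVP. The blind forecast of 26.0 kcal/mol for the barrier in electronic energy above the complex of the two partners at ωB97M-V/def2-TZVP//B3LYP-D3(BJ)/def2-SVP in the gas phase was 1.3 kcal/mol too high, which counts as a hit. Over the whole step, the calculation then arrives at a -64.4 kcal/mol reaction energy in electronic energy between the minima at the two ends of the path at ωB97M-V/def2-TZVP//B3LYP-D3(BJ)/def2-SVP in the gas phase.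

The frontier orbitals of the two molecules can be set out next. Partner A has the HOMO of partner A at -6.8 eV at B3LYP-D3(BJ)/def2-SVP and the LUMO of partner A at -1.7 eV at B3LYP-D3(BJ)/def2-SVP. Partner B has the HOMO of partner B at -7.5 eV at B3LYP-D3(BJ)/def2-SVP and the LUMO of partner B at 0.1 eV at B3LYP-D3(BJ)/def2-SVP. Across the pair, the gap from the HOMO of partner A to the LUMO of partner B at B3LYP-D3(BJ)/def2-SVP, 6.9 eV, is larger than the gap from the HOMO of partner B to the LUMO of partner A at B3LYP-D3(BJ)/def2-SVP, 5.8 eV.

The geometry of the saddle point comes next, beginning with the bond at the aryl-bearing nitrogen. The optimised structure has N3-C8 measuring 2.26 Å at the transition state. The forecast of 2.35 Å for N3-C8 was 0.09 Å too long, which counts as a hit. At the free end of the nitrogen chain, the same structure shows N1-C5 measuring 2.09 Å. The forecast of 2.15 Å for N1-C5 was 0.06 Å too long, which counts as a hit. The two new bonds end up as N3-C8 measuring 1.37 Å at the product end of the path and N1-C5 measuring 1.36 Å.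

The electronic structure at the saddle point adds a further view of the same atoms, and here charges are IAO charges and bond orders are Wiberg bond orders in the IAO basis, at B3LYP-D3(BJ)/def2-SVP. The bond order of N3-C8 at the transition state, 0.24, is smaller than that of N1-C5, 0.35. The bonds already present in the two partners appear in the same structure, with N4-N1 with a bond order of 2.12 at the transition state and C8-C5 with a bond order of 2.52. At the aryl-bearing nitrogen the path runs from a charge of -0.26 e on N3 at the reactant end of the path to a charge of -0.20 e on N3 at the transition state. At the substituted alkyne carbon it runs from a charge of -0.02 e on C8 at the reactant end of the path to a charge of 0.01 e on C8 at the transition state.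

The remaining question is where the saddle point lies on the path. N3-C8 has made 20% of its change in bond order, and N1-C5 has made 26% of its change in bond order. On average the two forming bonds stand at 23% of their change in bond order. The same structure has a synchronicity of 0.87 at the transition state. The blind forecast that the transition state would be central does not hold: the transition state is early.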